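Where does the transition state lie in the reaction `CC(C)/[CH:2]=[S+:1]/[O-:9].C/[CH:5]=[CH:6]/CC#N>>CC(C)[C@@H:2]1[S:1][O:9][C@@H:6](CC#N)[C@@H:5]1C`, and how high is the barrier?

The answer starts at the reactant end, with two molecules, `CC(C)/[CH:2]=[S+:1]/[O-:9]` and `C/[CH:5]=[CH:6]/CC#N`. The step drawn here, read from left to right, is a 1,3-dipolar cycloaddition of a sulfine (a thiocarbonyl oxide) to an alkene. This sulfine has two forms, and this step starts from the one with the larger group on carbon across from the oxygen; its barrier and reaction energy count from that form alone.

In the sulfine, C2 carries the isopropyl group and one hydrogen and is double-bonded to S1, and S1 is joined to O9. S1 bears a formal positive charge and O9 a formal negative one. In the alkene, C5 carries a methyl group and one hydrogen, while C6 carries one hydrogen and a side chain of one methylene group with the cyano group on it. C5 and C6 are joined by a double bond, and the two substituents stand trans across it.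

Two bonds form in this step, C2-C5 and O9-C6. The oxygen end of the sulfine thus goes to the carbon with the cyano side chain, and the carbon end goes to the carbon with the methyl group. C2-S1 drops to a single bond, and C5-C6 drops to a single bond. The drawn product holds a five-membered ring and no formal charges. Going round that ring one meets C2, S1, O9, C6 and C5, with S1 still joined to both of its drawn neighbours. The transition state is endo, with the methyl group as the reference, and its reacting atoms form a ring of five atoms.

For the path, unless the sentence names something else, read every energy as electronic energy at B3LYP-D3(BJ)/def2-SVP in the gas phase and every barrier as measured from the complex of the two partners. Throughout, by bond order is meant the Wiberg bond order in the IAO basis. Along the path the bonds change in one stage.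

On the climb the atom pairs to read are C2 with C5 and O9 with C6: the point at 24% of the stretch of the path in which the bonds change has an electronic energy at B3LYP-D3(BJ)/def2-SVP in the gas phase of 12.7 kcal/mol above the complex of the two partners, with 2.50 Å for C2-C5 (bond order 0.13), 2.44 Å for O9-C6 (0.11).

Where does the transition state lie? The transition state is reached at 49% of the stretch of the path in which the bonds change. Judged by how far the bond changes have come at the transition state, 37% on average (under 40% early, over 60% late), the transition state is early; the per cent of the stretch says where it lies on the way, which is another measure.

How high is the barrier? The calculation gives a 17.9 kcal/mol barrier at B3LYP-D3(BJ)/def2-SVP in the gas phase, in electronic energy, above the complex of the two partners. Beside it stands a 26.1 kcal/mol barrier at ωB97M-V/def2-TZVP//B3LYP-D3(BJ)/def2-SVP in the gas phase, in electronic energy, above the complex of the two partners.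

Back to C2 and C5, and to O9 and C6: the point at 50% of the stretch of the path in which the bonds change has an electronic energy at B3LYP-D3(BJ)/def2-SVP in the gas phase of 17.9 kcal/mol above the complex of the two partners, with 2.17 Å for C2-C5 (bond order 0.42), 2.16 Å for O9-C6 (0.33). From the point at 50% of that stretch the energy has 49.8 kcal/mol yet to fall to the minimum at the product end of the path. The step comes out with a -31.9 kcal/mol reaction energy at B3LYP-D3(BJ)/def2-SVP in the gas phase, in electronic energy, between the minima at the two ends of the path. The def2-SVP basis is too small for the bonds of oxidised sulfur. On the same geometries the more reliable ωB97M-V/def2-TZVP gives this step a reaction energy of -27.3 kcal/mol.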